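Notes to self: in `[H]/N=C\N(C)[C:1](=C)[N+:8]#[C-:5]>>[H]/N=C\N(C)[C:1](=C)[C:5]#[N:8]` the reacting carbon C1 carries a methylene end through a double bond, an amine nitrogen, and N8, the nitrogen of an isocyano group. In this step, as in every member of its class, a carbon-carbon bond forms and a carbon-nitrogen bond breaks; the members are steps that start from one molecule, all from a public data set and recomputed here. The sorting looks at the changing bonds and at which of them share an atom, at nothing beyond in the molecule; the members hold up to 10 non-hydrogen atoms.

Now the drawing in detail. The amine nitrogen on C1 bears a methyl group and an imine carbon, and that carbon is double-bonded to a nitrogen with an N-H bond. N8 carries the formal plus charge and is triply bonded to C5. C5 is the terminal carbon of the isocyano group: it carries the formal minus charge and has N8 as its one neighbour. C1 and C5 are one atom apart in the reactant, with N8 between them, and C1-N8 is the one link that ties the isocyano group to the rest of the molecule. Two bonds change, and C1 is the atom they share: C1-C5 forms and C1-N8 breaks. New in the product is the C1-C5 bond, through which C1 bears a cyano group; C5 now has two neighbours, N8 is a terminal nitrogen bonded to C5 alone, and neither carries a formal charge.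

Barriers from the minimum at the reactant end of the path, in electronic energy, in the gas phase, on geometries optimised at B3LYP-D3(BJ)/def2-SVP. The barrier of this step: 38.5 kcal/mol at B3LYP/def2-SVP; 38.8 kcal/mol at B3LYP-D3(BJ)/def2-SVP; the move, +0.3 kcal/mol. The class's own record, 155 steps computed alike: a median move of +0.3 kcal/mol, eight of ten from -0.3 kcal/mol to +0.8 kcal/mol: this step lies inside that span. In the median the class hardly moves, by +0.3 kcal/mol: what matters is the allowance; for a next step of this class computed alike, add the class's median to its barrier at B3LYP/def2-SVP and allow 0.6 kcal/mol either way for the barrier at B3LYP-D3(BJ)/def2-SVP: eight of ten or more of the counted steps lay inside. This step's own barriers, 38.5 kcal/mol at B3LYP/def2-SVP and 38.8 kcal/mol at B3LYP-D3(BJ)/def2-SVP, differ by 0.3 kcal/mol; adding the median gives 38.8 kcal/mol and leaves 0.0 kcal/mol: within the allowance. The 155 steps counted include this step.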